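How high is the barrier of this rearrangement, and what does its transition state look like?

Let us begin with what the forecaster could see, and what it could not: the structures, the bonds that change, the level and the medium were in view, and no number of the calculation was. The reaction is `C[C:3](C)([CH2:7]O)[C@@H:6](C)[O:1]O>>C[C:3](C)([O:1]O)[C@H:6](C)[CH2:7]O`.

Read the two sides slowly. On the left, C3 carries two methyl groups and the hydroxymethyl carbon C7, and its neighbour C6 carries a methyl group, a hydrogen and the hydroperoxy oxygen O1. On the right, O1 is bonded to C3 and C7 is bonded to C6. The methyl groups stay on their carbons, C7 keeps its hydroxyl group, and O1 keeps its outer oxygen. The bonds C3-C7 and C6-O1 break, and the bonds C6-C7 and C3-O1 form. The reacting atoms form a ring of four atoms at the transition state.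

The forecaster reasoned that nothing was charged and that no solvent or pi system was there to help. It pictured C3, C6, C7 and O1 as a rhomboid, with both migrating groups bridging at once. The forecaster reasoned that two sigma bonds would be loosened in the same motion. It expected the bridging groups to force C3 and C6 toward near-trigonal arrangements. The forecaster concluded that this double migration should be costly, and it committed to a figure for the barrier. The forecaster reasoned that the exchange of substituents would roughly cancel between the two ends. It concluded that the transition state should be central, with both migrating groups bridging symmetrically. The forecaster reasoned that both breaking bonds should be clearly stretched at the transition state, and it expected C6-O1 to stay shorter than C3-C7.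

Now to the calculation. The level is ωB97M-V/def2-TZVP//B3LYP-D3(BJ)/def2-SVP in the gas phase and the energies are given in electronic energy, unless something else is named; a barrier is counted from the minimum at the reactant end of the path. The height of the climb comes next. The calculation gives a barrier in electronic energy above the minimum at the reactant end of the path at ωB97M-V/def2-TZVP//B3LYP-D3(BJ)/def2-SVP in the gas phase that comes to 93.4 kcal/mol. The blind forecast of 52.0 kcal/mol for the barrier in electronic energy above the minimum at the reactant end of the path at ωB97M-V/def2-TZVP//B3LYP-D3(BJ)/def2-SVP in the gas phase lies 41.4 kcal/mol under the calculated value. The overall step comes with a reaction energy in electronic energy between the minima at the two ends of the path at ωB97M-V/def2-TZVP//B3LYP-D3(BJ)/def2-SVP in the gas phase that comes to 1.1 kcal/mol.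

Now the geometry. Take the bond between C3 and C7. The optimised structures have C3-C7 at 1.55 Å at the reactant end of the path and C3-C7 at 2.21 Å at the transition state. The forecast of 2.10 Å for C3-C7 is 0.11 Å shorter than the calculated value and counts as a hit.

Then the bond between C6 and O1. Here the path has C6-O1 at 1.43 Å at the reactant end of the path and C6-O1 at 2.24 Å at the transition state. The forecast of 2.00 Å for C6-O1 is 0.24 Å shorter than the calculated value.

For the two forming bonds, the saddle point has C6-C7 at 2.15 Å and C3-O1 at 2.29 Å. The path then closes on C6-C7 at 1.54 Å at the product end of the path and C3-O1 at 1.45 Å.

How far has each bond come at that point, and where do the charges stand? The charges are IAO charges and the bond orders are of Wiberg's kind, in the IAO basis, at B3LYP-D3(BJ)/def2-SVP. Among the charges, the path carries a charge of -0.24 e on O1 at the reactant end of the path and a charge of -0.53 e on O1 at the transition state. It also carries a charge of 0.02 e on C3 at the reactant end of the path and a charge of 0.19 e on C3 at the transition state. Turning to the bonds, the bond order of C6-O1 at the transition state, 0.19, is smaller than that of C3-C7, 0.32, and the bond order of C6-C7 at the transition state, 0.35, is larger than that of C3-O1, 0.16. C3-C7 has covered 68% of the way to its product bond order at the transition state, and C6-O1 has covered 82% of the way to its product bond order. C6-C7 has covered 35% of the way to its product bond order, and C3-O1 has covered 15% of the way to its product bond order. The path has a single stage, and along the path C6-O1 changes before C6-C7. On average the four forming and breaking bonds stand at 50% of their change in bond order at the transition state. The blind forecast that the transition state would be central holds: the transition state is central.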